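`c1ccc(O[C@H:8]([CH2:9][CH:2]=[CH2:7])[CH:5]=[CH2:4])cc1>>c1ccc(O/[CH:8]=[CH:5]/[CH2:4][CH2:7][CH:2]=[CH2:9])cc1`

`c1cc([C@@H:8]([CH2:9][CH:2]=[CH2:7])[CH:5]=[CH2:4])co1>>c1cc(/[CH:8]=[CH:5]/[CH2:4][CH2:7][CH:2]=[CH2:9])co1`

As drawn, from left to right, either reaction is a Cope rearrangement.

One change separates the two structures: the group on C8, phenoxy in the phenoxy member and 3-furyl in the 3-furyl member. In the phenoxy member an oxygen links C8 to a benzene ring. In the 3-furyl member C8 is bonded straight to a carbon of a five-membered ring that holds one oxygen, and that ring carbon has no bond to the ring oxygen.

The rest of the drawing is common to both. C8 carries a hydrogen and two arms: C9, C2 and C7, with the double bond between C2 and C7, and C5 and C4, with the double bond between C5 and C4. So C7, C2, C9, C8, C5 and C4 make a chain of six carbons with a double bond at each end.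

In both reactions C7-C4 forms and C9-C8 breaks. C7-C2 drops to a single bond, as does C5-C4. C2-C9 rises to a double bond, as does C8-C5. The changed group therefore stands directly on a reacting atom: C8 loses its bond to C9 and keeps the group.

Each product is an open chain: the group on C8, a trans double bond C8-C5, then the methylene carbons C4 and C7, then C2-C9 as a double bond with C9 as the methylene end.

Each structure is the one optimised in the gas phase, and the solvent model is laid on it by a single point; the two barriers have one kind of zero: the reactant at its lowest located minimum; two barriers that lie 1.0 kcal/mol or less apart count as too close to call; electronic energy and the level B3LYP-D3(BJ)/def2-SVP hold for every barrier here.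

In the gas phase the calculation gives 31.8 kcal/mol for the phenoxy member and 28.2 kcal/mol for the 3-furyl member: the 3-furyl member has the lower one, by 3.6 kcal/mol.

In a conductor-like polarizable continuum model of toluene the barrier is 31.9 kcal/mol for the phenoxy member and 28.3 kcal/mol for the 3-furyl member: the 3-furyl member has the lower one, by 3.6 kcal/mol.

The phenoxy member's barrier moves by +0.1 kcal/mol from the gas phase to the conductor-like model of toluene, the 3-furyl member's by +0.1 kcal/mol: taken as the 3-furyl member's barrier less the phenoxy member's, the gap is -3.6 kcal/mol before the change and after, no move to the tenth.

Over 249 counted pairs, made of 192 reactions of this class, 0.1 kcal/mol is the median size of a barrier's move and 0.1 kcal/mol that of a gap's; eight of ten gaps move by 0.3 kcal/mol or less; of the 150 pairs whose gap is called in the gas phase, the order is kept in the conductor-like model of toluene by 146, turned round by none and too close to call for 4; the count holds this pair too.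

If a further pair of this class is in question, carry the gap over from the gas phase to the conductor-like model of toluene unchanged and allow 0.3 kcal/mol, which covers eight cases of ten; the barriers themselves move no further in this class: 0.1 kcal/mol in the median against 0.1 kcal/mol; how true the continuum model is lies outside these numbers.

Here the gap moves by 0.0 kcal/mol and so lies within the 0.3 kcal/mol that eight of ten keep; the order of the two holds, with the 3-furyl member the lower in the gas phase as in the conductor-like model of toluene.

How often such an estimate holds was counted on some computed cases of the class; for further cases it may hold less often.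

B3LYP-D3(BJ)/def2-SVP puts the gas-phase barriers too low: on the same geometries ωB97M-V/def2-TZVP gives 39.0 kcal/mol for the phenoxy member and 35.8 kcal/mol for the 3-furyl member.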